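Start from the drawing and the groups at the reacting atoms: `C/[CH:4]=[C:3](/C)[NH:8][CH:7](N)[CH3:6]>>C[CH:4](/[C:3](C)=[NH+:8]/[CH-:7]N)[CH3:6]`. A carbon-carbon bond forms, a carbon-carbon bond breaks, a carbon-nitrogen single bond becomes a double bond and a carbon-carbon double bond becomes a single bond: this step and the other members of its class, steps that start from one molecule, taken from a public data set and computed anew, share this pattern of bonds. For the class it counts which bonds change and which of them share an atom, nothing else in the molecule; no member has more than 9 non-hydrogen atoms.

The reactant is an open chain without a ring. C4 carries one hydrogen and a methyl group and is double-bonded to C3. C3 carries a second methyl group and N8. N8 carries one hydrogen and links C3 to C7. C7 carries one hydrogen, an amino group and the methyl group C6. C7-C6 breaks, which takes the methyl group C6 off C7. C6-C4 forms, which places that same methyl group on C4. C3-C4 drops to a single bond. The path between the two carbons runs through N8 and C3, so C6 ends on an atom three bonds away from C7. In the product C4 bears two methyl groups, one hydrogen and C3. N8 is drawn with a positive formal charge and a double bond to C3. C7 now bears a hydrogen, the amino group and N8 and is drawn with a negative formal charge. The molecule as a whole stays neutral, with the two formal charges on the neighbours N8 and C7.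

Measured from the minimum at the reactant end of the path, the two barriers share one level, B3LYP-D3(BJ)/def2-SVP in the gas phase, which also gave geometries and harmonic frequencies; in this class one molecule passes through the saddle point. A barrier with zero-point energy is the electronic barrier plus the change in the energy that vibrations retain at absolute zero. This step has an electronic barrier of 89.2 kcal/mol; with zero-point energy it stands at 85.3 kcal/mol: a correction of -3.9 kcal/mol. Over 36 counted steps of the class: a median correction of -2.8 kcal/mol, -3.6 kcal/mol to -1.4 kcal/mol for four in five; this step's correction lies under that range. With 2.8 kcal/mol taken off, the electronic barrier met the barrier with zero-point energy within 1.4 kcal/mol in at least four of five counted steps; the same serves for a further step of the class. Applied here the rule yields 86.4 kcal/mol, the calculation 85.3 kcal/mol; that leaves 1.1 kcal/mol, which is inside the margin; the margin is the greater distance from the median to an end of the range, so a step past the end nearer the median may still fall inside it.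

How often such an estimate holds was counted on some computed cases of the class; for further cases it may hold less often.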